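The bonds to be made and broken are named by the labels of the reaction as drawn, `F[C:2]1=[CH:9][C@@H:5]([SiH3:6])[CH:3]=[CH:7]1>>F[C:2]1=[CH:7][C@H:3]([SiH3:6])[CH:5]=[CH:9]1`: Si6-C3 has to be made and Si6-C5 has to be broken. As drawn, from left to right, this step is a [1,5]-sigmatropic shift of a silyl group around a cyclopentadiene ring. The reactant is a five-membered carbon ring with one saturated carbon. That carbon is C5, a stereocentre as drawn, and it bears a hydrogen and the silyl group, whose silicon is Si6. Going round the ring from C5, the atoms run C9, C2, C7, C3 and back to C5. The ring carries two double bonds, C2-C9 and C3-C7, and these are joined through the single bond C7-C2. The fluorine stands on C2, while C9, C7 and C3 each bear one hydrogen. C3 is a direct ring neighbour of C5, and the silyl group passes between these two carbons. C2 is separated from C5 by C9 alone and from C3 by C7 alone. Si6-C5 breaks and Si6-C3 forms. Four ring bonds change their order as well. C3-C7 drops to a single bond, and C2-C9 drops to a single bond. C5-C9 rises to a double bond, and C7-C2 rises to a double bond. In the product, the saturated carbon is C3, which now bears a hydrogen and the silyl group, and C5 now bears one hydrogen as a member of the new double bond. The connectivity pattern of the ring is the same on both sides, and the opposite stereo marks make the drawn product the mirror image of the drawn reactant. The geometries come from B3LYP-D3(BJ)/def2-SVP; the barriers, electronic energies in the gas phase, count from the reactant at its lowest located minimum. At M06-2X/def2-TZVP this step's barrier is 12.6 kcal/mol, at ωB97M-V/def2-TZVP 13.7 kcal/mol: a move by +1.1 kcal/mol. The 212 steps of its class computed alike show +1.0 kcal/mol in the median for that change, eight of ten between +0.7 kcal/mol and +1.1 kcal/mol: this step lies at the upper edge of that span. For a next step of this class computed alike: add the class's median to the barrier at M06-2X/def2-TZVP and allow for 0.3 kcal/mol: so near the sum came to the barrier at ωB97M-V/def2-TZVP in eight of ten or more of these steps. For this step too the sum came within the allowance: 13.6 kcal/mol, 0.1 kcal/mol from its barrier at ωB97M-V/def2-TZVP.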